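Notes to self, two reactions: the pentafluorophenyl member, `Fc1c(F)c(F)c(C[C:9]#[CH:7])c(F)c1F.Cl[B:4](Cl)[Cl:6]>>Fc1c(F)c(F)c(C/[C:9](=[CH:7]/[B:4](Cl)Cl)[Cl:6])c(F)c1F`, and the 4-nitrophenyl member, `O=[N+]([O-])c1ccc(C[C:9]#[CH:7])cc1.Cl[B:4](Cl)[Cl:6]>>O=[N+]([O-])c1ccc(C/[C:9](=[CH:7]/[B:4](Cl)Cl)[Cl:6])cc1`.

The pair shown is made of two reactions of a single class: each time, from left to right as drawn, a haloboration of an alkyne, boron and the halogen adding to one side over four centres.

One group is swapped between the two structures: the ring on the methylene carbon, pentafluorophenyl in the pentafluorophenyl member and 4-nitrophenyl in the 4-nitrophenyl member. Left-hand side of each member: two separate molecules, boron trichloride and a terminal alkyne, with the hydrogen on C7 and the methylene carbon on C9. Right-hand side of each member: one molecule, an alkene. C7 now carries a dichloroboryl group through B4, C9 carries the chlorine Cl6, and the drawing puts B4 and Cl6 on the same side of the C7-C9 double bond. Bond changes, identical in the two members: C7-B4 forms, C9-Cl6 forms, B4-Cl6 is lost. C7-C9 is drawn triple on the left-hand side and double on the right-hand side. Now the position of the changed group, which is the same on each side of each reaction. It sits on none of the atoms whose bonds change and next to none of them. The methylene carbon stands between C9 and the ring, so the ring carbon attached to it is two bonds from C9 and three from C7. In the pentafluorophenyl member, fluorine occupies all five other ring positions; in the 4-nitrophenyl member, the nitro group sits on the ring carbon para to that attachment point.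

Reactants and products keep the structures optimised at B3LYP-D3(BJ)/def2-SVP, where their harmonic frequencies are computed as well; lower means further towards the negative; at 1.0 kcal/mol or less apart, two reaction energies are too close to call; one definition serves both members: right-hand side less left-hand side, taken between the separate, relaxed molecules of the two sides; the four reaction energies are computed at B3LYP-D3(BJ)/def2-SVP for the gas phase; the zero-point-corrected energy of a molecule is its electronic energy together with what its harmonic vibrations hold at absolute zero.

The pentafluorophenyl member's reaction energy in electronic energy amounts to -24.9 kcal/mol, the 4-nitrophenyl member's to -23.7 kcal/mol; the two differ by 1.2 kcal/mol, with the pentafluorophenyl member the lower.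

The pentafluorophenyl member has a reaction energy of -22.1 kcal/mol in the zero-point-corrected energy, the 4-nitrophenyl member one of -20.8 kcal/mol, so that the pentafluorophenyl member lies 1.3 kcal/mol lower.

Run the 4-nitrophenyl member's reaction forwards and the pentafluorophenyl member's backwards, on paper: the energy of that exchange is the 4-nitrophenyl member's reaction energy less the pentafluorophenyl member's.

The pentafluorophenyl member's reaction energy shifts by +2.8 kcal/mol between electronic energy and the zero-point-corrected energy; the 4-nitrophenyl member's shifts by +2.9 kcal/mol; the difference was +1.2 kcal/mol and becomes +1.3 kcal/mol: a change of 0.1 kcal/mol.

For this class the count runs over 52 pairs, which draw on 61 reactions: this change of the kind of energy shifts a reaction energy by 2.7 kcal/mol and the difference within a pair by 0.1 kcal/mol, median sizes; in eight pairs out of ten the difference changes by at most 0.2 kcal/mol; for the 28 pairs that can be ranked in electronic energy, the ranking in the zero-point-corrected energy is the same in 28, reversed in none and too close to call in none; this pair was itself counted for the class.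

In the case of one more pair from this class, the difference in the zero-point-corrected energy can be put equal to the one in electronic energy, a rule that is off by 0.2 kcal/mol or less eight times out of ten; the lower member stays the lower in 28 of 28 pairs that can be ranked; single reaction energies are shifted at least twice as much, 2.7 kcal/mol against 0.1 kcal/mol in the median; the counts compare one setting with the other and give no verdict on the harmonic treatment.

In this pair the difference changes by 0.1 kcal/mol, within the rule's 0.2 kcal/mol; the pentafluorophenyl member stays the lower member, in electronic energy and in the zero-point-corrected energy.

How often such an estimate holds was counted on some computed cases of the class; for further cases it may hold less often.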